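Read from its structures, the case is `COc1cccc[c:1]1[C:9](=O)[N:3]=[N+:6]=[N-:4]>>COc1cccc[c:1]1[N:3]=[C:9]=O.[N:6]#[N:4]`. As drawn, from left to right, this step is a Curtius rearrangement.

The reactant, `COc1cccc[c:1]1[C:9](=O)[N:3]=[N+:6]=[N-:4]`, is an acyl azide on a benzene ring. The benzene ring has six carbon atoms: four of them bear hydrogen, one bears the methoxy group and one bears the acyl azide group. C1 is the ring carbon that bears the acyl azide group, and it carries no hydrogen. One of its ring neighbours bears the methoxy group through that group's oxygen atom; its other ring neighbour bears a hydrogen. The third partner of C1 is C9, the carbonyl carbon, which carries a doubly bonded oxygen and is joined on its other side to N3. N3 is the inner nitrogen of the azide chain, with no hydrogen and no formal charge as drawn. N6, in the middle of that chain, carries the formal positive charge, and the terminal N4 carries the formal negative charge, so the molecule as a whole is neutral.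

Now compare the two sides of the arrow. C1-N3 forms: the ring carbon bound to C9 in the reactant is bound to N3 in the product. C1-C9 breaks in the same step. N3-N6 breaks as well, and N6 and N4 leave as dinitrogen, `[N:6]#[N:4]`. One bond thus forms and two break. C9-N3 rises to a double bond, so C9 in the isocyanate `COc1cccc[c:1]1[N:3]=[C:9]=O` carries two double bonds, one to N3 and one to its oxygen. N6-N4 is drawn as a double bond in the azide and as a triple bond in dinitrogen. The formal charges on N6 and N4 are gone from the products. In the isocyanate, the nitrogen stands on the ring carbon next to the methoxy-bearing carbon, so the methoxy group is ortho to the isocyanate group, just as it was ortho to the acyl azide group. The drawing fixes which bonds differ between the two ends, and it gives no account of the path between them. The methoxy group, the four ring hydrogens and the oxygen on C9 stand unchanged on both sides of the arrow.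

How far a bond has come means the share that it has made of its change in Wiberg bond order between the path's two ends; energies are electronic, at B3LYP-D3(BJ)/def2-SVP, in the gas phase, counted from the minimum at the reactant end of the path. The barrier comes to 36.2 kcal/mol, the reaction energy to -51.5 kcal/mol. At the saddle point C1-N3 measures 2.11 Å (bond order 0.19), C1-C9 measures 1.55 Å (bond order 0.81) and N3-N6 measures 1.74 Å (bond order 0.54). There the three forming and breaking bonds have come 34% of their way on the mean; in its class, 165 steps computed alike, the median is 35% and eight of ten lie between 33% and 36%: this step lies at the lower edge of that span. Up to a reaction energy of -47.7 kcal/mol, their median, these steps make up the more downhill half, with saddle points at a median of 35%; the other half at 35%: in this class the two halves do not part clearly; this step is of the more downhill half. Beside two other classes computed alike, from the most downhill on, each with its median reaction energy and the median of how far the bonds have come at its saddle points: this step's class, 165 steps: -47.7 kcal/mol, 35%; a 1,3-dipolar cycloaddition of a sulfine (a thiocarbonyl oxide) to an alkene, 299 steps: -30.6 kcal/mol, 37%; a loss of carbon dioxide from a 1,3,4-oxathiazol-2-one to a nitrile sulfide, 44 steps: +8.6 kcal/mol, 62%. On the same geometries the more reliable ωB97M-V/def2-TZVP gives this step a barrier of 27.3 kcal/mol. For steps of this kind ωB97M-V/def2-TZVP puts the reaction energy about 8 kcal/mol lower than B3LYP-D3(BJ)/def2-SVP does, which would make it about -60 kcal/mol for this step. At ωB97M-V/def2-TZVP the median reaction energy for this step's class would be about -56 kcal/mol in place of -47.7 kcal/mol. At ωB97M-V/def2-TZVP the median reaction energy for the 1,3-dipolar cycloaddition of a sulfine to an alkene would be about -27 kcal/mol in place of -30.6 kcal/mol. At ωB97M-V/def2-TZVP the median reaction energy for the loss of carbon dioxide from a 1,3,4-oxathiazol-2-one to a nitrile sulfide would be about +18 kcal/mol in place of +8.6 kcal/mol.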